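What happens to the sulfur ring in this reaction, bond by bond, and how high is the climb?

Let us take it patiently, from the structures outward, and start with the drawing: `COC(=O)C[C:2]1=[CH:1][CH2:5]S[CH2:8]1>>COC(=O)C[c:2]1[cH:1][cH:5]s[cH:8]1.[H][H]`. The ring runs from C1 through C2, C8 and the sulfur atom to C5 and back to C1. The sulfur atom sits between C5 and C8, and each of these carbons carries a hydrogen that leaves, H5 on C5 and H8 on C8. C5 is joined to C1, C8 is joined to C2, and C1 and C2 share the ring's double bond. The side chain with the ester group stands on C2, right next to C8. H5-H8 forms, and H5-C5 and C8-H8 break. The step drawn here, read from left to right, is a loss of dihydrogen from a five-membered ring (a 1,4-elimination across the ring).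

Now hear what a forecaster made of the structures alone. The forecaster reasoned that H5-C5 and C8-H8 were alike in role. It expected the bonds to change together. It expected H5-H8 to form only once both were well stretched, so the transition state should be late. The path should run in one stage with one transition state. The forecaster judged the barrier by two things: orbital symmetry would forbid the step (a mistake, since a suprafacial loss of dihydrogen across this ring is thermally allowed), and the new aromatic ring would assist it.

Now follow the path. The level is B3LYP-D3(BJ)/def2-SVP in the gas phase, the energies are given in electronic energy and a barrier is counted from the minimum at the reactant end of the path, unless something else is named. For the bonds along the way, bond orders are Wiberg bond orders in the IAO basis.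

Keep your eye on H5, H8 and the two carbons that hold them. 6% into the stretch of the path in which the bonds change, the electronic energy at B3LYP-D3(BJ)/def2-SVP in the gas phase stands at 35.5 kcal/mol above the minimum at the reactant end of the path; H5-H8 is 1.51 Å long (bond order 0.06), H5-C5 is 1.23 Å long (0.85), C8-H8 is 1.23 Å long (0.85).

Where does the transition state lie? The transition state lies at 36% of the stretch of the path in which the bonds change. Now its character. The blind forecast that the transition state would be late does not hold: at the transition state the three forming and breaking bonds stand, on average, at 49% of their change in bond order; under 40% counts as early and over 60% as late, so it is central; the per cent of the stretch measures something else, the place on the way.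

Do H5-C5 and C8-H8 change one after the other? Along the path H5-C5 and C8-H8 change together. What of C8-H8 and H5-H8? The blind forecast that the two bonds would change together along the path holds: along the path C8-H8 and H5-H8 change together.

How many stages does the path have? The forecast that the path would run in one stage holds: the path has a single stage.

How high is the climb to that transition state? The calculation finds a barrier that comes to 63.1 kcal/mol above the minimum at the reactant end of the path, in electronic energy at ωB97M-V/def2-TZVP//B3LYP-D3(BJ)/def2-SVP in the gas phase. Beside it stands a barrier that comes to 60.3 kcal/mol above the minimum at the reactant end of the path, in electronic energy at B3LYP-D3(BJ)/def2-SVP in the gas phase. The blind forecast of 70.0 kcal/mol for the barrier in electronic energy above the minimum at the reactant end of the path at B3LYP-D3(BJ)/def2-SVP in the gas phase came out 9.7 kcal/mol too high.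

Now return once again to H5-H8, H5-C5 and C8-H8. 99% into the stretch of the path in which the bonds change, the electronic energy at B3LYP-D3(BJ)/def2-SVP in the gas phase stands at 34.7 kcal/mol above the minimum at the reactant end of the path; H5-H8 is 0.77 Å long (bond order 0.93), H5-C5 is 2.15 Å long (0.04), C8-H8 is 2.13 Å long (0.05). The point at 99% of that stretch is not the path's end: its energy stands 20.7 kcal/mol above the minimum at the product end of the path. The step as a whole has a reaction energy that comes to 14.0 kcal/mol between the minima at the two ends of the path, in electronic energy at B3LYP-D3(BJ)/def2-SVP in the gas phase.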